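The forecaster looked at `[CH2:4]=[NH+:3][CH2-:9].c1cncc([C:5]#[CH:1])c1>>c1cncc([C:5]2=[CH:1][CH2:4][NH:3][CH2:9]2)c1` and pictured a very electron-rich dipole with high-lying frontier orbitals meeting an alkyne that the pyridyl ring would make a better acceptor.

The step drawn here, read from left to right, is a 1,3-dipolar cycloaddition of an azomethine ylide to an alkyne.

Partner A is `[CH2:4]=[NH+:3][CH2-:9]`, which bears N3, C4 and C9, and partner B is `[CH:1]#[C:5]c1cccnc1`, which bears C1 and C5. In the drawn structures N3 sits between C4 and C9, C1 is the terminal alkyne carbon, and C5 carries the pyridine ring. Two bonds form, C4-C1 and C9-C5, and the product holds a ring of five atoms: C1, C4, N3, C9 and C5.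

How high should the barrier be? The forecaster reasoned that two new sigma bonds made from a pi bond and a dipole should make the step strongly exothermic. It reasoned that the electronic barrier should then be small. The forecaster expected the loss of translational and rotational entropy, as two molecules come together, to supply the greater part of the free-energy barrier.

What should the saddle point look like? With so much energy to release, the transition state should come early, and the forming bonds should still be long.

Should the two forming bonds differ? The forecaster reasoned that C1 should have the larger coefficient in the acceptor orbital of the alkyne. It thought that C5 should have the smaller one, and that the heteroaryl group on C5 should lengthen C9-C5 further. C9-C5 should then be somewhat longer than C4-C1 at the saddle point.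

Is there one saddle point between the two sides? The optimised structure has a single imaginary frequency of 253i cm-1, and the path runs in one stage. C4-C1 makes up 69% of the stretching of the two forming bonds in the imaginary mode, and C9-C5 makes up 31% of the stretching of the two forming bonds in the imaginary mode.

How long are the forming bonds there? For the bond to the terminal carbon, the calculation has C4-C1 at 2.44 Å at the transition state. The forecast of 2.22 Å for C4-C1 turned out 0.22 Å too short.

The bond to the ring-bearing carbon comes next, with C9-C5 at 2.65 Å. The forecast of 2.40 Å for C9-C5 turned out 0.25 Å too short.

For scale, the finished ring has C4-C1 at 1.51 Å at the product end of the path and C9-C5 at 1.52 Å.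

By bond order is meant the Wiberg bond order in the IAO basis, by charge the IAO charge, at B3LYP-D3(BJ)/def2-SVP. How far have the bonds come at the saddle point? The two new links show a C4-C1 bond order of 0.23 at the transition state and a C9-C5 bond order of 0.14. Within the frames of the partners, the computed structure has a C4-N3 bond order of 1.34, an N3-C9 bond order of 1.40 and a C1-C5 bond order of 2.61. C4-C1 stands at 19% of its change in bond order, and C9-C5 stands at 12% of its change in bond order. The two forming bonds have made 16% of their change in bond order on average. The blind forecast that the transition state would be early holds: the saddle point is early.

How much charge has crossed between the partners by then? Partner A has given up 0.17 e of charge at the transition state, and partner B has taken up 0.17 e of charge at the transition state.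

Now the energies. Unless something else is named, barriers are counted from the separated molecules and given in free energy (low modes after Grimme, 1 atm), in the gas phase, at ωB97M-V/def2-TZVP//B3LYP-D3(BJ)/def2-SVP.

Where do the frontier orbitals stand? The calculation places the HOMO of partner A at -4.3 eV at B3LYP-D3(BJ)/def2-SVP and the LUMO of partner A at 0.1 eV at B3LYP-D3(BJ)/def2-SVP. Across from them stand the HOMO of partner B at -6.9 eV at B3LYP-D3(BJ)/def2-SVP and the LUMO of partner B at -1.5 eV at B3LYP-D3(BJ)/def2-SVP. The gap from the HOMO of partner B to the LUMO of partner A at B3LYP-D3(BJ)/def2-SVP, 7.0 eV, is larger than the gap from the HOMO of partner A to the LUMO of partner B at B3LYP-D3(BJ)/def2-SVP, 2.9 eV.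

What does it cost to bend the two molecules into shape? The electronic distortion energy of partner A at B3LYP-D3(BJ)/def2-SVP in the gas phase, 3.6 kcal/mol, and that of partner B, 4.5 kcal/mol, are about the same. The bent partners then meet with an electronic interaction energy of -10.5 kcal/mol between the two distorted partners at the transition state at B3LYP-D3(BJ)/def2-SVP in the gas phase.

What does the whole step release? Between its two ends stands a reaction energy of -69.2 kcal/mol in free energy (low modes after Grimme, 1 atm) between the separate, relaxed molecules of the two sides at ωB97M-V/def2-TZVP//B3LYP-D3(BJ)/def2-SVP in the gas phase.

One question is left, the height of the climb. The calculation gives a barrier that comes to 13.8 kcal/mol in free energy (low modes after Grimme, 1 atm) above the separated molecules at ωB97M-V/def2-TZVP//B3LYP-D3(BJ)/def2-SVP in the gas phase. The blind forecast of 19.0 kcal/mol for the barrier in free energy (low modes after Grimme, 1 atm) above the separated molecules at ωB97M-V/def2-TZVP//B3LYP-D3(BJ)/def2-SVP in the gas phase turned out 5.2 kcal/mol too high.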